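`C[C@@H:8]1[CH:9]=[C:6](c2cccc(F)c2)[CH2:4][S:2]1(=O)=O`

Keep your eye on C8-S2 and C4-S2, and on the carbon-carbon bonds C8-C9, C9-C6 and C6-C4, as you read this reaction: `C[C@@H:8]1[CH:9]=[C:6](c2cccc(F)c2)[CH2:4][S:2]1(=O)=O>>C/[CH:8]=[CH:9]/[C:6](c1cccc(F)c1)=[CH2:4].O=[S:2]=O`. As drawn, from left to right, this step is a cheletropic loss of sulfur dioxide from a 3-sulfolene to a diene.

What do you have on the left? A ring of five atoms: S2, C4, C6, C9 and C8, in that order, with C8 joined back to S2. S2 carries two doubly bonded oxygens, and its two ring bonds go to C4 and C8. C4 is a methylene carbon with two hydrogens. C8 bears one hydrogen and a methyl group, and it is the one stereocentre of the ring, drawn with a defined configuration. C9 bears one hydrogen and is joined to C6 by the ring's double bond. C6 bears the aryl group, a phenyl ring with a fluorine in the meta position.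

Which bonds change? Two bonds break, C8-S2 and C4-S2, so S2 departs with its two oxygens as sulfur dioxide. Does a new bond form between atoms that were apart? No: what remains is a change of order along the chain of four carbons. C8-C9 rises to a double bond, C6-C4 rises to a double bond, and C9-C6 drops to a single bond.

What is new in the organic product? It has two carbon-carbon double bonds joined through C9-C6. C4 is now a methylene end, and C8-C9 is drawn trans, with the methyl group on C8 and C6 on C9 on opposite sides. C8 is no longer a stereocentre.

Counted from the reactant at its lowest located minimum: electronic energies, gas phase, geometries from B3LYP-D3(BJ)/def2-SVP throughout. This step's barrier reads 19.4 kcal/mol at B3LYP-D3(BJ)/def2-SVP and 23.3 kcal/mol at B3LYP-D3(BJ)/def2-TZVP, a move by +3.9 kcal/mol. Its class, 477 steps computed alike, has a median of +5.2 kcal/mol for that change, with eight of ten from +3.7 kcal/mol to +6.3 kcal/mol: this step lies inside that span. In eight of ten or more of these steps the class's median, added to the barrier at B3LYP-D3(BJ)/def2-SVP, gave the barrier at B3LYP-D3(BJ)/def2-TZVP to within 1.5 kcal/mol: on a next step of the class computed alike allow for that much. On this step itself 19.4 kcal/mol with the median added gives 24.6 kcal/mol, 1.3 kcal/mol from the 23.3 kcal/mol at B3LYP-D3(BJ)/def2-TZVP: within that allowance. On the same geometries the more reliable ωB97M-V/def2-TZVP gives this step a barrier of 32.3 kcal/mol.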